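Which bonds have to be made and broken, and between which labelled atoms, in `N[NH:7][CH3:4].N[CH:3]=[CH2:9]>>N[CH:3]([CH2:9][CH3:4])[NH:7]N`? In this step a carbon-carbon bond forms, a carbon-nitrogen bond forms, a carbon-nitrogen bond breaks and a carbon-carbon double bond becomes a single bond; the steps of its class, steps that start from two molecules, taken from a public data set and computed anew, all share this pattern of bonds between the same elements. The class takes in which changing bonds share an atom and leaves out all else in a structure; in size the members go up to 10 non-hydrogen atoms.

What does each molecule bring? One molecule, `[CH3:4][NH:7]N`, is a hydrazine with a methyl group on one nitrogen. C4 is that methyl carbon, and N7 bears C4, one hydrogen and a terminal amino group. The other molecule, `[CH2:9]=[CH:3]N`, is an alkene with an amino group at one end. C3 bears that amino group and one hydrogen, and C9 is the methylene end of the double bond.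

Which atoms change partners? C4-N7 breaks, and C4 is bound to C9 through the new bond C4-C9. N7 is bound to C3 through the new bond N7-C3. C3-C9 drops to a single bond.

What shape do the reacting atoms take at the saddle point? C3, C9, C4 and N7 form a ring of four atoms, and each of the four changing bonds is one side of it.

What is new in the product, `[CH3:4][CH2:9][CH:3](N)[NH:7]N`? C3 now bears N7, and C9 now bears C4. C9 and C4 make up an ethyl group on C3, and N7 is now a nitrogen between C3 and the terminal amino group.

Counted from the separated molecules: electronic energies, gas phase, geometries from B3LYP-D3(BJ)/def2-SVP throughout.

From M06-2X/def2-TZVP to ωB97M-V/def2-TZVP this step's barrier goes from 80.2 kcal/mol to 79.1 kcal/mol: by -1.1 kcal/mol. In its class, 217 steps computed alike, the same change comes to -0.9 kcal/mol in the median and to between -2.0 kcal/mol and +0.2 kcal/mol in eight of ten: this step lies inside that span. The class's median move, -0.9 kcal/mol, is smaller than the allowance, so it is the allowance that counts; for a next step of this class computed alike, add the class's median to its barrier at M06-2X/def2-TZVP and allow 1.1 kcal/mol either way for the barrier at ωB97M-V/def2-TZVP: in the class itself that held for eight of ten or more of the steps. Taken as it is, this step's barrier at M06-2X/def2-TZVP misses the one at ωB97M-V/def2-TZVP by 1.1 kcal/mol; with the median added it reads 79.3 kcal/mol and misses by 0.2 kcal/mol: within the allowance. This step belongs to the 217 steps counted.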